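Start with the groups on the ring in `C[c:6]1[cH:4][n:3][n:5](O)[c:7]1N>>C[C:6]1=[CH:4][N:3]2[C:7]1(N)[N:5]2O`: a methyl group sits on C6, an amino group on C7 and a hydroxyl group on N5, C4 carries one hydrogen, and N3 bears no substituent. The bonds that change in this step: a carbon-nitrogen bond forms, an aromatic carbon-carbon bond becomes a double bond, an aromatic carbon-carbon bond becomes a single bond, two aromatic carbon-nitrogen bonds become single bonds and an aromatic nitrogen-nitrogen bond becomes a single bond; the members of its class, steps that start from one molecule, drawn from two public data sets and recomputed here, share this pattern. The class takes in which changing bonds share an atom and leaves out all else in a structure; in size the members go up to 10 non-hydrogen atoms. The starting material is a pyrazole, a five-membered ring running C6, C4, N3, N5, C7 and back to C6, with its two nitrogens side by side. N3 and C7, the two ends of the new bond, are both members of that ring and are linked through N5 on one side and through C4 and C6 on the other. C7 is the ring carbon that holds the amino group, and N3 is the bare ring nitrogen. The new C7-N3 bond runs straight across the ring. C7-C6 drops to a single bond. C4-N3 drops to a single bond. N5-N3 drops to a single bond. C6-C4 rises to a double bond. The product is a fused bicycle in which a three-membered ring of N3, N5 and C7 shares the new bond with a four-membered ring of N3, C4, C6 and C7. C7 is now a saturated carbon holding the amino group, and N3 is the fusion nitrogen, bonded to C4, N5 and C7. Electronic energies in the gas phase, barriers from the minimum at the reactant end of the path; both levels on geometries from B3LYP-D3(BJ)/def2-SVP. 79.4 kcal/mol at M06-2X/def2-TZVP, 77.2 kcal/mol at ωB97M-V/def2-TZVP: this step's barrier moves by -2.2 kcal/mol between the two. Over 55 steps of the class, computed alike, that change has a median of -2.1 kcal/mol; its middle eight tenths run from -2.4 kcal/mol to -1.7 kcal/mol: this step lies inside that span. What carries over to a next step computed alike is the barrier at M06-2X/def2-TZVP plus the class's median, with an allowance of 0.4 kcal/mol, as an estimate of the barrier at ωB97M-V/def2-TZVP: it held in eight of ten or more of these steps. Two distances for this step: 2.2 kcal/mol between its barriers at M06-2X/def2-TZVP and at ωB97M-V/def2-TZVP as they stand, 0.1 kcal/mol once the median is added (77.3 kcal/mol): the latter is within the allowance. This step is itself among the 55 steps counted.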